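Look at what is drawn: `Cl/[CH:3]=[CH:6]\[CH2:8][N:9]=[N+:5]=[N-:4]>>Cl[C@@H:3]([N:4]=[N+:5]=[N-:9])[CH:6]=[CH2:8]`. Chlorine sits on C3, one end of the double bond C3-C6. C6 is joined to the methylene carbon C8, and C8 carries the azide group through N9, with N5 in the middle of that chain and N4 at its end. On the right, C3 bears both chlorine and the azide group, now attached through N4, and C8 is the terminal methylene carbon of a vinyl group. So N4-C3 forms and N9-C8 breaks, C8-C6 rises to a double bond, and C6-C3 drops to a single bond. The step drawn here, read from left to right, is a [3,3]-sigmatropic shift of an allylic azide (Winstein rearrangement).

The drawing names the atoms that change and stops there. What has to be known next? How high is the saddle point between the two ends, and what exactly does one figure for it mean? From which minimum is it counted, which method supplies the energy, and does the surrounding medium enter?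

The terms have to come ahead of the figure: energies are given in electronic energy at ωB97M-V/def2-TZVP//B3LYP-D3(BJ)/def2-SVP in the gas phase, unless something else is named, and a barrier is counted from the reactant at its lowest located minimum. On those terms, the step has a 30.5 kcal/mol barrier in electronic energy above the reactant at its lowest located minimum at ωB97M-V/def2-TZVP//B3LYP-D3(BJ)/def2-SVP in the gas phase.

Is that starting point the one the path itself offers? The path ends in a minimum on the reactant side, a starting point of its own, and from there the calculation finds a 30.4 kcal/mol barrier in electronic energy above the minimum at the reactant end of the path at ωB97M-V/def2-TZVP//B3LYP-D3(BJ)/def2-SVP in the gas phase.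

Next, how much of the figure belongs to the method? Hold the geometries still and change only the way the energy is evaluated. The barrier in electronic energy above the reactant at its lowest located minimum in the gas phase, always with the saddle point and the minima on both sides as optimised at B3LYP-D3(BJ)/def2-SVP, comes to 28.4 kcal/mol at B3LYP-D3(BJ)/def2-SVP, 31.1 kcal/mol at M06-2X/def2-TZVP, 35.3 kcal/mol at ωB97X-D/def2-SVP and 30.5 kcal/mol at ωB97M-V/def2-TZVP. The reference for any comparison here is the level that produced the geometries. Set against B3LYP-D3(BJ)/def2-SVP, M06-2X/def2-TZVP//B3LYP-D3(BJ)/def2-SVP raises the barrier, counted from the reactant at its lowest located minimum, by 2.7 kcal/mol, both in electronic energy in the gas phase. The second comparison runs the same way: set against B3LYP-D3(BJ)/def2-SVP, ωB97X-D/def2-SVP//B3LYP-D3(BJ)/def2-SVP raises the barrier, counted from the reactant at its lowest located minimum, by 6.9 kcal/mol, both in electronic energy in the gas phase.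

All of this leaves the surroundings out. What does a continuum around the molecule do to the barrier? Two continuum models, each in two media, answer that. Begin with one medium: going from the gas phase to a conductor-like polarizable continuum model of toluene at B3LYP-D3(BJ)/def2-SVP, in electronic energy, moves the barrier, counted from the reactant at its lowest located minimum, by 0.7 kcal/mol, which counts as about the same, and going from the gas phase to the SMD (solvation model based on density) continuum model of toluene at B3LYP-D3(BJ)/def2-SVP, in electronic energy, moves the barrier, counted from the reactant at its lowest located minimum, by 0.9 kcal/mol, which counts as about the same. The other medium brings a second pair of shifts: going from the gas phase to a conductor-like polarizable continuum model of acetonitrile at B3LYP-D3(BJ)/def2-SVP, in electronic energy, lowers the barrier, counted from the reactant at its lowest located minimum, by 1.4 kcal/mol, and going from the gas phase to the SMD (solvation model based on density) continuum model of acetonitrile at B3LYP-D3(BJ)/def2-SVP, in electronic energy, lowers the barrier, counted from the reactant at its lowest located minimum, by 1.7 kcal/mol.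

One question remains: where does the step lead? The step has a -0.1 kcal/mol reaction energy in electronic energy between the minima at the two ends of the path at ωB97M-V/def2-TZVP//B3LYP-D3(BJ)/def2-SVP in the gas phase. The same path shows a 0.8 kcal/mol reaction energy in electronic energy between the minima at the two ends of the path at B3LYP-D3(BJ)/def2-SVP in the gas phase.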